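In `CS[C:11]1=[C:1](C)[C@@H:8]2[C:4](C)=[CH:10][C@H:5]1[C:6](=O)[O:7]2>>CS[c:11]1[cH:5][cH:10][c:4](C)[cH:8][c:1]1C.O=[C:6]=[O:7]` the bonds to break are C5-C6 and C8-O7, and no new bond joins atoms that stood apart. The reactant is a cyclic ester built on a carbon ring of six atoms. That ring runs from C11 through C1, C8, C4, C10 and C5 back to C11, with one double bond between C11 and C1 and another between C4 and C10. C5 and C8 are separated by two ring atoms on either side, and they are also linked outside the ring: C5 bears the carbonyl carbon C6, C6 carries the carbonyl oxygen and O7, and O7 is bonded to C8. C5 and C8 each bear one hydrogen. C8 stands next to C1 and C4, each of which carries a methyl group. C5 stands next to C10, which carries a hydrogen, and C11, which carries a methylthio group. C6 departs with its carbonyl oxygen and O7 as carbon dioxide, in which O7-C6 rises to a double bond. The carbon ring becomes a benzene ring, in which C5 and C8 each carry a hydrogen as their sole group. We have computed 47 reactions of this reaction's class ourselves and counted them into a card (a summary in numbers, counted over reactions of one class); as drawn, each of them is a retro-Diels-Alder loss of carbon dioxide from the bicyclic adduct of a 2-pyrone and an alkyne; they all start from the adduct of 2-pyrone, or a 2-pyrone with one group at position 3, 4, 5 or 6, and a disubstituted alkyne; their size: 11 to 15 non-hydrogen atoms in all. The level is ωB97M-V/def2-TZVP//B3LYP-D3(BJ)/def2-SVP in the gas phase, the energies are electronic, and a barrier counts from the minimum at the reactant end of the path. The barriers on the card centre on a median of 19.2 kcal/mol and, for eight of ten, stay between 16.9 kcal/mol and 21.3 kcal/mol. For a member left out, the estimate by the others' median lies 1.9 kcal/mol from its calculated barrier on the mean; it comes within two kcal/mol for 68% of the members. Without this reaction in the count the card's median, its estimate, is 19.3 kcal/mol. For this reaction the calculation gives a barrier of 19.0 kcal/mol. Of the card's barriers eight in ten fill a range, and this one lies inside it. The estimate missed by 0.3 kcal/mol, too high; that is smaller than the card's mean error of 1.9 kcal/mol. At the saddle point, C5-C6: between 1.67 Å and 1.81 Å in eight of ten of the card's reactions, 1.74 Å by the card's estimate, 1.68 Å in the calculation; C8-O7: between 1.88 Å and 1.96 Å in eight of ten of the card's reactions, 1.93 Å by the card's estimate, 1.94 Å in the calculation.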